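Start at the reactant end of the path, where no bond has begun to change and two separate molecules stand side by side: `CC(=O)[C:7]#[N+:8][O-:1].C[C:4](C(F)(F)F)=[CH2:3]>>CC(=O)[C:7]1=[N:8][O:1][CH2:3][C@:4]1(C)C(F)(F)F`. The step drawn here, read from left to right, is a 1,3-dipolar cycloaddition of a nitrile oxide to an alkene.

The left-hand molecule is the nitrile oxide, `CC(=O)[C:7]#[N+:8][O-:1]`. Its chain runs from a methyl group through a carbonyl carbon to C7, then N8, then O1. C7 is drawn triple-bonded to N8. N8 carries a formal plus charge and O1 a formal minus charge, on neighbouring atoms. C7 has just two neighbours: N8 and the carbonyl carbon of the acetyl group. That acetyl group is the one substituent on the nitrile oxide, and it sits directly on the reacting carbon C7.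

The second molecule is the alkene, `[CH2:3]=[C:4](C)C(F)(F)F`. Its double bond joins C3 and C4. C3 is a bare methylene end, with two hydrogens and nothing else. C4 is the substituted end: it carries a methyl group and a trifluoromethyl group, so no hydrogen stands on it.

Now the changes as drawn. Two bonds form, C7-C4 and O1-C3. So the carbon end of the nitrile oxide joins the substituted end of the alkene, and the oxygen end joins the methylene end. C4-C3 drops to a single bond. C7-N8 is drawn triple on the left and double on the right.

The product is `CC(=O)[C:7]1=[N:8][O:1][CH2:3][C@:4]1(C)C(F)(F)F`, and it carries no formal charges. Its ring runs C7, N8, O1, C3, C4 and back to C7. The acetyl group stays on C7, which is now a ring carbon double-bonded to N8. C3 is now a methylene group between O1 and C4. C4 now has four carbon neighbours: C7, C3, the methyl carbon and the trifluoromethyl carbon, and it is drawn with a defined configuration. The bonds inside the acetyl, methyl and trifluoromethyl groups stay as drawn.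

At the saddle point between the two ends, C7, N8, O1, C3 and C4 form a ring of five atoms.

Counted from the complex of the two partners, the energies are electronic, at B3LYP-D3(BJ)/def2-SVP in the gas phase; how far a bond has come is measured by the share made of its change in Wiberg bond order from end to end of the path. The barrier comes to 16.6 kcal/mol, the reaction energy to -36.7 kcal/mol. The saddle point has C7-C4 at 2.25 Å (bond order 0.28) and O1-C3 at 2.29 Å (bond order 0.24). The 1,461 steps of its class, computed alike, have a median of 26% for how far the two forming bonds have come at the saddle point, and eight of ten lie between 21% and 31%; here it is 27% on the mean: this step lies inside that span. These steps split at their median reaction energy, -34.6 kcal/mol: the more downhill half has its saddle points at a median of 24%, the other half at 29%: in this class the bonds have come less far at the saddle points of the more downhill steps; this step is of the more downhill half. Three classes computed alike, in the order of their median reaction energies, each with that median and with the median of how far the bonds have come at its saddle points: this step's class, 1,461 steps: -34.6 kcal/mol, 26%; a six-electron ring closure of a dienylketene to a cyclohexa-2,4-dienone, 94 steps: -28.2 kcal/mol, 28%; a [1,7]-sigmatropic hydrogen shift, 67 steps: -3.7 kcal/mol, 49%. Within 5 points of the median of this step's class: there lie eight of ten or more of its steps, and so much a next step of the class has to allow for; less far the more downhill that next step is. For steps of this kind the more reliable ωB97M-V/def2-TZVP puts the reaction energy about 10 kcal/mol lower than B3LYP-D3(BJ)/def2-SVP does, which would make it about -47 kcal/mol for this step. At ωB97M-V/def2-TZVP the median reaction energy for this step's class would be about -45 kcal/mol in place of -34.6 kcal/mol.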